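What does it take to join these two small molecules in one elementary step, and how high is the price?

Start with what is drawn: `N=[C:3]=[NH:4].[O:6]=[CH:7][OH:5]>>N=[C:3]([NH2:4])[O:6][CH:7]=[O:5]`. As drawn, from left to right, this step is an addition of a carboxylic acid to a carbodiimide over a ring of six, giving the O-acylisourea. Partner A is `N=[C:3]=[NH:4]`, which bears C3 and N4, and partner B is `[O:6]=[CH:7][OH:5]`, which bears O5, O6, C7 and H5.

A sceptic begins with the bookkeeping, which needs no computer. Two bonds form, N4-H5 and C3-O6, and one breaks, O5-H5. The atom H5 leaves O5 for N4, and O6, the doubly bonded oxygen of partner B, attaches to C3. The drawing demands changes in the neighbouring bonds as well: C7-O5 rises to a double bond, while O6-C7 and N4-C3 each drop to a single bond. Nothing but hydrogen decorates this system: N4 and the other nitrogen on C3 each carry one, and C7 carries one.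

Three things remain open. Do the two bonds to H5 change in step? Does the new carbon-oxygen bond keep pace with them? Does anything lie between the two ends of the path?

Geometry comes first. The saddle point has 1.22 Å for N4-H5 and 2.02 Å for C3-O6 and 1.27 Å for O5-H5 at the transition state. For comparison, the path begins with an O5-H5 distance of 1.00 Å at the reactant end of the path. At the other end stand an N4-H5 distance of 1.02 Å at the product end of the path and a C3-O6 distance of 1.42 Å.

Distances alone leave the progress of each bond open. Bond orders are the next measure, and here bond orders are Wiberg bond orders in the IAO basis and charges are IAO charges, at B3LYP-D3(BJ)/def2-SVP. How has each bond moved by the saddle point? N4-H5 has made 52% of its change in bond order at the transition state, and O5-H5 has made 53% of its change in bond order. C3-O6 has made 30% of its change in bond order. At the transition state, C3-O6 is less advanced than N4-H5. For the two bonds to the travelling hydrogen, along the path O5-H5 and N4-H5 change together. Is there an intermediate on the way? The path runs in one stage, and the saddle point is central.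

Which partner gives electrons at the saddle point? Partner A has given up 0.14 e of charge at the transition state, and partner B has taken up 0.14 e of charge at the transition state. What do the frontier orbitals of the separate partners say? The gap from the HOMO of partner B to the LUMO of partner A at B3LYP-D3(BJ)/def2-SVP, 8.7 eV, is larger than the gap from the HOMO of partner A to the LUMO of partner B at B3LYP-D3(BJ)/def2-SVP, 7.6 eV.

Now the price. What follows is free energy (low modes after Grimme, 1 atm) at ωB97M-V/def2-TZVP on geometries from B3LYP-D3(BJ)/def2-SVP in the gas phase wherever nothing else is named, with each barrier counted from the separated molecules. How high is the barrier, and how much hangs on the method? Keeping the structures of the saddle point and of the minima on both sides as B3LYP-D3(BJ)/def2-SVP gave them, the barrier in free energy (low modes after Grimme, 1 atm) above the separated molecules in the gas phase is 14.4 kcal/mol at B3LYP-D3(BJ)/def2-SVP, 19.0 kcal/mol at B3LYP/6-31G(d), 13.4 kcal/mol at PBE0-D3(BJ)/def2-SVP, 18.4 kcal/mol at PBE0-D3(BJ)/def2-TZVP and 21.3 kcal/mol at ωB97M-V/def2-TZVP.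

What does it cost to bend each partner into shape, and what does the contact between them pay back? The electronic distortion energy of partner A at B3LYP-D3(BJ)/def2-SVP in the gas phase, 16.7 kcal/mol, is smaller than that of partner B, 30.3 kcal/mol. The 16.7 kcal/mol of electronic energy to distort partner A, the 30.3 kcal/mol of electronic energy to distort partner B and the electronic interaction energy of -42.8 kcal/mol between them add up to the barrier of 4.2 kcal/mol in electronic energy above the separated molecules at B3LYP-D3(BJ)/def2-SVP in the gas phase.

Where does the step end? It closes with a reaction energy between the separate, relaxed molecules of the two sides, in free energy (low modes after Grimme, 1 atm) at ωB97M-V/def2-TZVP//B3LYP-D3(BJ)/def2-SVP in the gas phase that comes to -1.5 kcal/mol.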